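Note to self: the bonds at stake in `C=[CH:2][CH:8]=O.C/[CH:9]=[CH:4]\O>>C=[CH:2][C@@H:9](C)[C@@H:4](O)[CH:8]=O` are C4-C8 and C9-C2, which form, and C8-C2, which breaks. The class of this step gathers steps that start from two molecules, drawn from a public data set and recomputed at one level, in each of which, as here, two carbon-carbon bonds form, a carbon-carbon bond breaks and a carbon-carbon double bond becomes a single bond. Of a structure only the changing bonds, and which of them have an atom in common, decide on membership; 10 non-hydrogen atoms is the largest member's size.

The aldehyde here is acrolein. C2 is its inner vinyl carbon, carrying one hydrogen and a terminal methylene and joined to C8. C8 is the aldehyde carbon, with one hydrogen and a doubly bonded oxygen. The other molecule is an enol, drawn with its methyl and hydroxyl groups cis across the double bond C4-C9. C4 carries the hydroxyl group and one hydrogen; C9 carries the methyl group and one hydrogen.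

Now the changes. C8-C2 breaks: this is the single bond between the vinyl carbon and the aldehyde carbon of acrolein. C4-C8 forms, joining the aldehyde carbon to the hydroxyl-bearing carbon of the enol. C9-C2 forms, joining the vinyl carbon to the methyl-bearing carbon. C4-C9 drops to a single bond. At the saddle point C2, C8, C4 and C9 make up a ring of four atoms.

The product is an open chain. C4 now bears the hydroxyl group, one hydrogen and the aldehyde carbon C8; C9 bears the methyl group, one hydrogen and the vinyl carbon C2. C4 and C9 are drawn as stereocentres.

The two barriers are taken from the separated molecules; one level serves throughout, B3LYP-D3(BJ)/def2-SVP, for geometries and harmonic frequencies too; free energies are for ideal gases at 1 atm each, 298.15 K; in this class two molecules meet at the saddle point. Three terms lead from the electronic barrier to the free energy of activation: zero-point energy, thermal enthalpy, and minus the temperature times the entropy, each as a change. The electronic barrier of this step, 62.0 kcal/mol, becomes 75.5 kcal/mol in free energy: the correction amounts to +13.5 kcal/mol. Taken alone the entropy term amounts to +13.9 kcal/mol; joining two freely moving molecules into one unit at the saddle point trades translation and rotation for vibration. Among 186 steps of this class the correction runs from +12.2 kcal/mol to +15.2 kcal/mol in four cases of five, with +13.8 kcal/mol as its median; the step told here lies inside that range. With 13.8 kcal/mol added, the electronic barrier met the barrier in free energy within 1.6 kcal/mol in at least four of five counted steps; the same serves for a further step of the class. For this step the sum is 75.8 kcal/mol, the computed barrier 75.5 kcal/mol: a gap of 0.3 kcal/mol, inside the margin.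

How often such an estimate holds was counted on some computed cases of the class; for further cases it may hold less often.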